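`N#Cc1cc[c:6](-[c:3]2[n:5][o:4][c:1](=O)[o:7]2)cc1`

The ring of the reactant has five atoms, C3, N5, O4, C1 and O7, and C1 also carries a carbonyl oxygen outside the ring. C3 bears a benzene ring through C6, and a cyano group stands para to C6 on that ring. The reaction as drawn is `N#Cc1cc[c:6](-[c:3]2[n:5][o:4][c:1](=O)[o:7]2)cc1>>N#Cc1cc[c:6]([N:5]=[C:3]=[O:7])cc1.O=[C:1]=[O:4]`. The step drawn here, read from left to right, is a loss of carbon dioxide from a dioxazolone to an isocyanate (the Lossen type). In the drawing, C6-C3, N5-O4 and C1-O7 break and C6-N5 forms. C3, N5 and O7 stay in the isocyanate, while C1 and O4 leave with the carbonyl oxygen as carbon dioxide.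

What should the structures alone lead one to think? The forecaster reasoned that the weak N5-O4 bond would start the event. It expected the aryl group to slide over to N5 as that bond opened. The forecaster thought the cyano group would make C6 a poorer donor and nudge the barrier upward. It reasoned that carbon dioxide would leave easily once the ring had opened. The forecaster judged both products to be exceptionally stable. It assumed that the reactant carried a weak nitrogen-oxygen bond and an energy-rich carbonyl, so the step should run downhill.

How high, then, is the saddle point? Energies are given in electronic energy at ωB97M-V/def2-TZVP//B3LYP-D3(BJ)/def2-SVP in the gas phase, unless something else is named, and a barrier is counted from the reactant at its lowest located minimum. For this step the calculation finds a 45.0 kcal/mol barrier in electronic energy above the reactant at its lowest located minimum at ωB97M-V/def2-TZVP//B3LYP-D3(BJ)/def2-SVP in the gas phase. Concerning this height, the blind forecast of 34.0 kcal/mol for the barrier in electronic energy above the reactant at its lowest located minimum at ωB97M-V/def2-TZVP//B3LYP-D3(BJ)/def2-SVP in the gas phase lies 11.0 kcal/mol under the calculated value.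

The same saddle point can be quoted in other kinds of energy. With vibrational terms included, it stands at a 41.7 kcal/mol barrier in electronic energy with zero-point energy above the reactant at its lowest located minimum at ωB97M-V/def2-TZVP//B3LYP-D3(BJ)/def2-SVP in the gas phase. The thermal correction then yields a 42.5 kcal/mol barrier in enthalpy above the reactant at its lowest located minimum at ωB97M-V/def2-TZVP//B3LYP-D3(BJ)/def2-SVP in the gas phase. The next kind of energy brings a 40.3 kcal/mol barrier in free energy (harmonic, 1 atm) above the reactant at its lowest located minimum at ωB97M-V/def2-TZVP//B3LYP-D3(BJ)/def2-SVP in the gas phase. The standard state of a free energy for a dissolved species is the reference concentration at which that species is counted. Referred to that state, the step has a 40.3 kcal/mol barrier in free energy (harmonic, 1 M) above the reactant at its lowest located minimum at ωB97M-V/def2-TZVP//B3LYP-D3(BJ)/def2-SVP in the gas phase. A separate treatment of the low modes yields a 40.8 kcal/mol barrier in free energy (low modes after Grimme, 1 atm) above the reactant at its lowest located minimum at ωB97M-V/def2-TZVP//B3LYP-D3(BJ)/def2-SVP in the gas phase. With the change of standard state, that treatment gives a 40.8 kcal/mol barrier in free energy (low modes after Grimme, 1 M) above the reactant at its lowest located minimum at ωB97M-V/def2-TZVP//B3LYP-D3(BJ)/def2-SVP in the gas phase.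

The level of theory is a further choice, and the geometries can stay as they are while it changes. Side by side, on the geometries optimised at B3LYP-D3(BJ)/def2-SVP, the saddle point's and those of the minima on both sides, the barrier in electronic energy above the reactant at its lowest located minimum in the gas phase comes to 42.6 kcal/mol at B3LYP-D3(BJ)/def2-SVP, 47.0 kcal/mol at M06-2X/6-311+G(d,p), 50.2 kcal/mol at PBE0-D3(BJ)/def2-SVP, 43.1 kcal/mol at ωB97X-D/6-311+G(d,p) and 45.0 kcal/mol at ωB97M-V/def2-TZVP. Set against the level of the geometries, going from B3LYP-D3(BJ)/def2-SVP to M06-2X/6-311+G(d,p)//B3LYP-D3(BJ)/def2-SVP, in electronic energy in the gas phase, raises the barrier, counted from the reactant at its lowest located minimum, by 4.4 kcal/mol. Going from B3LYP-D3(BJ)/def2-SVP to PBE0-D3(BJ)/def2-SVP//B3LYP-D3(BJ)/def2-SVP, in electronic energy in the gas phase, raises the barrier, counted from the reactant at its lowest located minimum, by 7.6 kcal/mol. Going from B3LYP-D3(BJ)/def2-SVP to ωB97X-D/6-311+G(d,p)//B3LYP-D3(BJ)/def2-SVP, in electronic energy in the gas phase, moves the barrier, counted from the reactant at its lowest located minimum, by 0.5 kcal/mol, which counts as about the same.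

Beyond the saddle point lie the products. The path ends with a -42.6 kcal/mol reaction energy in electronic energy between the minima at the two ends of the path at ωB97M-V/def2-TZVP//B3LYP-D3(BJ)/def2-SVP in the gas phase. The geometry's own level shows a -47.7 kcal/mol reaction energy in electronic energy between the minima at the two ends of the path at B3LYP-D3(BJ)/def2-SVP in the gas phase. The separated molecules show a -39.8 kcal/mol reaction energy in electronic energy between the separate, relaxed molecules of the two sides at ωB97M-V/def2-TZVP//B3LYP-D3(BJ)/def2-SVP in the gas phase. The blind forecast of -55.0 kcal/mol for the reaction energy in electronic energy between the separate, relaxed molecules of the two sides at ωB97M-V/def2-TZVP//B3LYP-D3(BJ)/def2-SVP in the gas phase lies 15.2 kcal/mol under the calculated value.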